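`C[CH2:3][O:7][C@@H:9](C)[O:1]N`

The ring of atoms in which the bonds change holds four atoms at the saddle point, C3, O7, C9 and O1, and they are labelled in this reaction: `C[CH2:3][O:7][C@@H:9](C)[O:1]N>>C[CH:9]=[O:7].C[CH2:3][O:1]N`. In this step, as in every member of its class, a carbon-oxygen bond forms, two carbon-oxygen bonds break and a carbon-oxygen single bond becomes a double bond; the members are steps that start from one molecule, all from two public data sets and recomputed here. Membership goes by the changing bonds and by which of them share an atom, not by what else the molecule bears; the largest member has 10 non-hydrogen atoms.

Take the starting material, `C[CH2:3][O:7][C@@H:9](C)[O:1]N`, and look for the carbon with two oxygens on it. That carbon is C9, which also carries a methyl group and one hydrogen, and as drawn it is a stereocentre. O7 links C9 to C3. C3 is the methylene carbon of an ethyl group, with two hydrogens, a methyl group and O7 as its neighbours. O1 links C9 to the nitrogen of an amino group. Neither oxygen bears a hydrogen, and the molecule carries no formal charge.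

One molecule gives two here. C3-O7 breaks and C9-O1 breaks, while the new bond C3-O1 forms and C9-O7 rises to a double bond. The first product, `C[CH:9]=[O:7]`, is acetaldehyde: C9 now has a double bond to O7 and is no longer a stereocentre. The second product, `C[CH2:3][O:1]N`, has the ethyl group on O1, with C3 as the carbon attached to that oxygen.

The two barriers told here count from the minimum at the reactant end of the path; in this class one molecule passes through the saddle point; all at B3LYP-D3(BJ)/def2-SVP, geometries and harmonic frequencies too, as an ideal gas at 298.15 K and 1 atm. From electronic to Gibbs free energy a barrier adds three changes: zero-point energy, thermal enthalpy, and entropy times minus the temperature. In free energy the barrier of this step reads 62.7 kcal/mol, in electronic energy 65.5 kcal/mol: they differ by the correction, -2.8 kcal/mol. 110 of this class's steps give a median correction of -2.1 kcal/mol; their middle four fifths span -3.4 kcal/mol to -0.9 kcal/mol; the step told here lies inside that range. An estimate for a further step of the class: its electronic barrier with 2.1 kcal/mol taken off, give or take 1.3 kcal/mol; at least four counted steps in five bear that out. Tried on this step: 65.5 kcal/mol with 2.1 kcal/mol taken off comes to 63.4 kcal/mol; the calculation gives 62.7 kcal/mol: 0.7 kcal/mol off, inside the margin.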